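Student: when someone quotes "the barrier" of this cycloaddition, which number do they mean?

Tutor: Let us begin with the two molecules as drawn. The enal `[CH2:9]=[C:2](C)[CH:1]=[O:4]` has a methyl group on C2, a terminal methylene end at C9 and an aldehyde made of C1 and O4. Its partner `[CH:3]1=[CH:7]CC1` is a four-membered ring whose double bond joins C3 and C7, each flanked by a ring methylene group. In the step, C9-C7 forms and O4-C3 forms. C2-C1 rises to a double bond, while C9-C2, C1-O4 and C7-C3 each drop to a single bond. The product `CC1=CO[C@@H]2CC[C@@H]2C1` carries a new six-membered ring containing oxygen, fused to the four-membered ring. At the transition state the reacting atoms form a ring of six atoms, in the exo shape.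

What would one say without any computer? The forecaster reasoned that the enal takes up electrons from the ring alkene. It thought that the small ring raises the energy of the alkene's pi bond, and that this should ease the approach. The methyl group on C2 was expected to work slightly the other way. For the reaction energy the forecaster argued that two pi bonds are traded for two sigma bonds, while the enal would give up its conjugation. It expected the energy release to be somewhat less than that of an all-carbon cycloaddition.

Now we need a convention for the energies: the level is ωB97M-V/def2-TZVP//B3LYP-D3(BJ)/def2-SVP in the gas phase and the energies are given in electronic energy, unless something else is named; a barrier is counted from the separated molecules. For this saddle point the calculation finds a barrier in electronic energy above the separated molecules at ωB97M-V/def2-TZVP//B3LYP-D3(BJ)/def2-SVP in the gas phase that comes to 24.2 kcal/mol. The blind forecast of 23.0 kcal/mol for the barrier in electronic energy above the separated molecules at ωB97M-V/def2-TZVP//B3LYP-D3(BJ)/def2-SVP in the gas phase lies 1.2 kcal/mol under the calculated value and counts as a hit. Across the whole step there is a reaction energy in electronic energy between the separate, relaxed molecules of the two sides at ωB97M-V/def2-TZVP//B3LYP-D3(BJ)/def2-SVP in the gas phase that comes to -33.9 kcal/mol. On that quantity, the blind forecast of -28.0 kcal/mol for the reaction energy in electronic energy between the separate, relaxed molecules of the two sides at ωB97M-V/def2-TZVP//B3LYP-D3(BJ)/def2-SVP in the gas phase lies 5.9 kcal/mol over the calculated value.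

Your question starts with the zero of the count. The two partners can form a complex, and starting there gives a barrier in electronic energy above the complex of the two partners at ωB97M-V/def2-TZVP//B3LYP-D3(BJ)/def2-SVP in the gas phase that comes to 25.2 kcal/mol. At the level of the geometry itself, counted from the complex of the two partners the barrier in electronic energy at B3LYP-D3(BJ)/def2-SVP in the gas phase is 2.6 kcal/mol higher than counted from the separated molecules. Keep basis-set superposition in mind: with a double-zeta basis, partners that sit close use each other's basis functions, so the complex and the saddle point both come out a few kcal/mol too low relative to the separated molecules.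

Next comes the level of theory, on unchanged geometries: with the saddle point and the minima on both sides kept as optimised at B3LYP-D3(BJ)/def2-SVP, the barrier in electronic energy above the separated molecules in the gas phase comes to 17.3 kcal/mol at B3LYP-D3(BJ)/def2-SVP, 16.8 kcal/mol at B3LYP-D3(BJ)/6-31G(d), 15.5 kcal/mol at PBE0-D3(BJ)/def2-SVP, 18.5 kcal/mol at PBE0-D3(BJ)/def2-TZVP and 24.2 kcal/mol at ωB97M-V/def2-TZVP. Each can be set against the geometry's own level. One change of basis set first: going from B3LYP-D3(BJ)/def2-SVP to B3LYP-D3(BJ)/6-31G(d)//B3LYP-D3(BJ)/def2-SVP, in electronic energy in the gas phase, moves the barrier, counted from the separated molecules, by 0.5 kcal/mol, which counts as about the same. With another functional, going from B3LYP-D3(BJ)/def2-SVP to PBE0-D3(BJ)/def2-SVP//B3LYP-D3(BJ)/def2-SVP, in electronic energy in the gas phase, lowers the barrier, counted from the separated molecules, by 1.8 kcal/mol, and going from B3LYP-D3(BJ)/def2-SVP to PBE0-D3(BJ)/def2-TZVP//B3LYP-D3(BJ)/def2-SVP, in electronic energy in the gas phase, raises the barrier, counted from the separated molecules, by 1.3 kcal/mol.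

The medium remains. For toluene, going from the gas phase to a conductor-like polarizable continuum model of toluene at B3LYP-D3(BJ)/def2-SVP, in electronic energy, moves the barrier, counted from the separated molecules, by 0.6 kcal/mol, which counts as about the same, and going from the gas phase to the SMD (solvation model based on density) continuum model of toluene at B3LYP-D3(BJ)/def2-SVP, in electronic energy, raises the barrier, counted from the separated molecules, by 1.2 kcal/mol. For acetonitrile, going from the gas phase to a conductor-like polarizable continuum model of acetonitrile at B3LYP-D3(BJ)/def2-SVP, in electronic energy, moves the barrier, counted from the separated molecules, by 1.0 kcal/mol, which counts as about the same, and going from the gas phase to the SMD (solvation model based on density) continuum model of acetonitrile at B3LYP-D3(BJ)/def2-SVP, in electronic energy, raises the barrier, counted from the separated molecules, by 1.3 kcal/mol.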